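`FC(F)(F)O[C:7](=[CH2:6])[N-:3][N+:4]#[C:9]c1ccccc1`

C9-C6 is the one bond you have to make, and you can read it off the reaction as drawn: `FC(F)(F)O[C:7](=[CH2:6])[N-:3][N+:4]#[C:9]c1ccccc1>>FC(F)(F)O[C:7]1=[N:3][N:4]=[C:9](c2ccccc2)[CH2:6]1`. As drawn, from left to right, this step is a 1,5-electrocyclisation of an N-vinyl nitrile imine.

What do you have on the left? Take `FC(F)(F)O[C:7](=[CH2:6])[N-:3][N+:4]#[C:9]c1ccccc1` and walk along its chain. It starts at a methylene end, C6, which carries two hydrogens and is doubly bonded to C7. C7 bears an oxygen, and that oxygen carries a trifluoromethyl group. C7 is also singly bonded to N3, which is drawn with a formal negative charge. N3 is bonded to N4, which is drawn with a formal positive charge, and N4 is triply bonded to C9. C9 carries a phenyl group. So the chain has five atoms in a row from C6 to C9, and the two ends of that row are the atoms that have to meet. How many rings are there on the left? Just the phenyl ring.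

And what has to be broken? Outright, nothing: the other changes are changes of bond order. C7-C6 drops to a single bond. N3-C7 rises to a double bond. C9-N4 is drawn triple on the left and double on the right. The bond between the two nitrogens is drawn single on both sides.

What is new on the right? The product `FC(F)(F)O[C:7]1=[N:3][N:4]=[C:9](c2ccccc2)[CH2:6]1` holds a five-membered ring, closed by the new bond C9-C6, and it carries no formal charges. C6 is a ring methylene between C7 and C9, C9 bears the phenyl group, and C7 bears the oxygen with its trifluoromethyl group.

Geometries from B3LYP-D3(BJ)/def2-SVP; on them electronic energies in the gas phase, barriers from the reactant at its lowest located minimum. This step's barrier reads 19.3 kcal/mol at B3LYP/def2-SVP and 18.3 kcal/mol at B3LYP-D3(BJ)/def2-SVP, a move by -1.0 kcal/mol. In its class, 100 steps computed alike, the same change comes to -1.5 kcal/mol in the median and to between -2.0 kcal/mol and -0.7 kcal/mol in eight of ten: this step lies inside that span. The barrier at B3LYP/def2-SVP with the class's median added came within 0.8 kcal/mol of the barrier at B3LYP-D3(BJ)/def2-SVP in eight of ten or more of these steps: allow for as much on a next step of the class. For this step the sum is 17.8 kcal/mol and the barrier at B3LYP-D3(BJ)/def2-SVP 18.3 kcal/mol: 0.5 kcal/mol apart, within the allowance; with nothing added the two barriers lie 1.0 kcal/mol apart; this step is itself among the 100 steps counted.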